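One bond has to break in `C[C@@:2]1(c2ccncc2)[CH:9]=[CH:5][O:4]1>>C/[C:2](c1ccncc1)=[CH:9]/[CH:5]=[O:4]`, and that bond is O4-C2. Three other bonds change their order: O4-C5 rises to a double bond, C9-C2 rises to a double bond as well, and C5-C9 drops to a single bond.

Read the left-hand structure with me. C2, C9, C5 and O4 make up a ring of four atoms. Inside that ring you see one double bond, between C9 and C5, and the oxygen O4 is bonded to both C5 and C2. C2 carries four different neighbours: O4, C9, a methyl group and a pyridine ring, joined through the carbon across from its nitrogen.

Now the right-hand structure. The ring is gone, and you have an open chain. C2 still bears the methyl group and the pyridine ring, C2 is double-bonded to C9, C9 is single-bonded to C5, and C5 is double-bonded to O4, which makes the end of the chain an aldehyde. Count neighbours, leaving bond orders aside: O4 goes from two to one, C2 goes from four to three, and C5 and C9 keep the neighbours they had. Count double bonds in the chain of atoms: the left side has one, the right side has two.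

As drawn, from left to right, this step is a four-electron ring opening of a 2H-oxete.

What do you want to find out? How high is the barrier? Where on the path does the transition state lie? In how many stages does the path run?

Ahead of any number, one convention: the level is B3LYP-D3(BJ)/def2-SVP in the gas phase and the energies are given in electronic energy, unless something else is named; a barrier is counted from the minimum at the reactant end of the path. For the bonds, the bond orders are of Wiberg's kind, in the IAO basis and the charges are IAO charges.

Now walk along the path from the ring end, and keep your eye on the ring bond that breaks. In the calculation, at 5% of the stretch of the path in which the bonds change the electronic energy at B3LYP-D3(BJ)/def2-SVP in the gas phase is 7.9 kcal/mol above the minimum at the reactant end of the path, with O4-C2 at 1.57 Å (bond order 0.83).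

Stay with that same bond. At which place on the path does it reach the midpoint of its change? O4-C2 reaches half of its change at 61% of the stretch of the path in which the bonds change.

Now lift your eye to the top of the pass. Where does it stand? The transition state comes at 66% of that stretch. And how do you grade that position? Judged by how far the bond changes have come, the transition state is central.

How high is the top, then? The climb comes out as a barrier in electronic energy above the minimum at the reactant end of the path at B3LYP-D3(BJ)/def2-SVP in the gas phase that comes to 22.7 kcal/mol. Right beside it stands a barrier in electronic energy above the minimum at the reactant end of the path at ωB97M-V/def2-TZVP//B3LYP-D3(BJ)/def2-SVP in the gas phase that comes to 27.1 kcal/mol.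

And the shape of the climb, how many stages do you count? The path runs in one stage.

Go on over the top and look at the same ring bond once more, on the far side of the pass, where at 76% of the stretch of the path in which the bonds change the electronic energy at B3LYP-D3(BJ)/def2-SVP in the gas phase is 21.8 kcal/mol above the minimum at the reactant end of the path, with O4-C2 at 2.13 Å (bond order 0.31).

At 76% of that stretch the path is not yet at its end: the energy there lies 47.4 kcal/mol above the minimum at the product end of the path. The step as a whole has a reaction energy in electronic energy between the minima at the two ends of the path at B3LYP-D3(BJ)/def2-SVP in the gas phase that comes to -25.6 kcal/mol.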